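Read from left to right, `Cl/[CH:1]=[CH:7]\[CH:6]=[CH2:8].FC(F)[CH:9]=[O:4]>>FC(F)[C@H:9]1[C@@H:1](Cl)[CH:7]=[CH:6][CH2:8][O:4]1` asks for two new bonds: C1-C9 joins the chlorine-bearing end of the diene to the carbonyl carbon of the aldehyde, and C8-O4 joins the methylene end of the diene to the carbonyl oxygen. In the same step, C9-O4 drops to a single bond, C1-C7 drops to a single bond, C6-C8 drops to a single bond, and C7-C6 rises to a double bond. The step drawn here, read from left to right, is a hetero-Diels-Alder reaction of a diene with a heterodienophile. The chlorine stays on C1 and the difluoromethyl group stays on C9, and these two carbons are neighbours in the six-membered ring of the product, which also holds the oxygen O4. At the saddle point the reacting atoms form a ring of six atoms, and the transition state is exo, with the difluoromethyl group as the reference group. That saddle point and the minima on both sides were optimised at B3LYP-D3(BJ)/def2-SVP in the gas phase; every other level here is a single point on those geometries. How far does the barrier of this one saddle point differ from level to level, and how high is it at each? Energies are given in electronic energy at B3LYP-D3(BJ)/def2-SVP in the gas phase and a barrier is counted from the separated molecules, unless something else is named.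

The first single point keeps the basis set of the geometry's own level. From B3LYP-D3(BJ)/def2-SVP to B3LYP/def2-SVP//B3LYP-D3(BJ)/def2-SVP the barrier, counted from the separated molecules, rises by 8.3 kcal/mol; both barriers are in electronic energy in the gas phase. The next level has another basis set. From B3LYP-D3(BJ)/def2-SVP to B3LYP/6-31G(d)//B3LYP-D3(BJ)/def2-SVP the barrier, counted from the separated molecules, rises by 8.3 kcal/mol (this shift includes the effect of dropping the dispersion correction); both barriers are in electronic energy in the gas phase. Then comes a level with a different functional and a different basis set. From B3LYP-D3(BJ)/def2-SVP to PBE0-D3(BJ)/def2-TZVP//B3LYP-D3(BJ)/def2-SVP the barrier, counted from the separated molecules, rises by 2.5 kcal/mol; both barriers are in electronic energy in the gas phase. The last level also differs from the geometry's own in both parts of its name. From B3LYP-D3(BJ)/def2-SVP to M06-2X/6-311+G(d,p)//B3LYP-D3(BJ)/def2-SVP the barrier, counted from the separated molecules, rises by 4.7 kcal/mol; both barriers are in electronic energy in the gas phase.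

What are the barriers themselves? The calculation opens the series with a barrier of 20.7 kcal/mol at B3LYP-D3(BJ)/def2-SVP in the gas phase, in electronic energy, above the separated molecules. The first single point yields a barrier of 29.0 kcal/mol at B3LYP/def2-SVP//B3LYP-D3(BJ)/def2-SVP in the gas phase, in electronic energy, above the separated molecules. The second single point gives a barrier of 29.0 kcal/mol at B3LYP/6-31G(d)//B3LYP-D3(BJ)/def2-SVP in the gas phase, in electronic energy, above the separated molecules. The third comes out with a barrier of 23.2 kcal/mol at PBE0-D3(BJ)/def2-TZVP//B3LYP-D3(BJ)/def2-SVP in the gas phase, in electronic energy, above the separated molecules. The series closes with a barrier of 25.4 kcal/mol at M06-2X/6-311+G(d,p)//B3LYP-D3(BJ)/def2-SVP in the gas phase, in electronic energy, above the separated molecules.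

Now the reaction energies, taken in the same order of levels. The optimised structures have a -32.5 kcal/mol reaction energy at B3LYP-D3(BJ)/def2-SVP in the gas phase, in electronic energy, between the separate, relaxed molecules of the two sides. The first single point assigns the step a -25.9 kcal/mol reaction energy at B3LYP/def2-SVP//B3LYP-D3(BJ)/def2-SVP in the gas phase, in electronic energy, between the separate, relaxed molecules of the two sides. The second comes to a -26.1 kcal/mol reaction energy at B3LYP/6-31G(d)//B3LYP-D3(BJ)/def2-SVP in the gas phase, in electronic energy, between the separate, relaxed molecules of the two sides. The third yields a -34.6 kcal/mol reaction energy at PBE0-D3(BJ)/def2-TZVP//B3LYP-D3(BJ)/def2-SVP in the gas phase, in electronic energy, between the separate, relaxed molecules of the two sides. The last single point gives the step a -35.4 kcal/mol reaction energy at M06-2X/6-311+G(d,p)//B3LYP-D3(BJ)/def2-SVP in the gas phase, in electronic energy, between the separate, relaxed molecules of the two sides.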